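`C[Si](C)(C)O[C:2]1=[CH:1][CH2:9][S:5][CH:6]=[CH:3]1>>C[Si](C)(C)O/[C:2]([CH:1]=[CH2:9])=[CH:3]/[CH:6]=[S:5]`

`[CH:2]1=[CH:1][CH2:9][S:5][CH:6]=[CH:3]1>>[CH:2](/[CH:1]=[CH2:9])=[CH:3]/[CH:6]=[S:5]`

The pair shown is made of two reactions of a single class: from left to right as drawn, a six-electron ring opening of a 2H-thiopyran, in which the bond from sulfur to the saturated ring carbon breaks, to an open-chain thiocarbonyl compound with a cis middle double bond each time.

The trimethylsiloxy member and the hydrogen member share one labelled frame of six atoms: S5, C9, C1, C2, C3 and C6. On the left-hand side of each reaction these atoms close a six-membered ring, in which the saturated carbon C9 is bonded to S5 and to C1. On the right-hand side the ring is open, and a chain runs from the methylene end C9 through C1, C2, C3 and C6 to the sulfur S5. S5-C9 breaks. C9-C1 rises to a double bond, C2-C3 rises to a double bond, and S5-C6 rises to a double bond. C1-C2 drops to a single bond, and C3-C6 drops to a single bond. The one group that is changed stands on C2: the trimethylsiloxy member carries it there through its oxygen, and the hydrogen member has a hydrogen in its place. On the left-hand side C2 lies across the ring from S5. On the right-hand side C2 stands inside the chain, between C1 and C3. On both sides the group therefore sits on an atom whose bonds change, one atom away from C9.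

The same structures, those optimised in the gas phase, are used in both media; the reaction energies compared are electronic ones, from the single level B3LYP-D3(BJ)/def2-SVP; both reaction energies are defined alike: the difference between the reactant and the product, each at its lowest located minimum, with the left-hand side subtracted; which member has the lower, that is the more negative, reaction energy is said only for differences above 1.0 kcal/mol.

Taken in the gas phase, the reaction energy is 8.0 kcal/mol in the trimethylsiloxy member's case and 12.9 kcal/mol in the hydrogen member's; the two differ by 4.9 kcal/mol, with the trimethylsiloxy member the lower.

In a conductor-like polarizable continuum model of toluene, 6.9 kcal/mol is computed as the reaction energy of the trimethylsiloxy member, 12.2 kcal/mol as that of the hydrogen member; the two differ by 5.3 kcal/mol, with the trimethylsiloxy member the lower.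

Run the hydrogen member's reaction forwards and the trimethylsiloxy member's backwards, on paper: the energy of that exchange is the hydrogen member's reaction energy less the trimethylsiloxy member's.

On going from the gas phase to the conductor-like model of toluene the reaction energy of the trimethylsiloxy member shifts by -1.1 kcal/mol, the one of the hydrogen member by -0.7 kcal/mol; the difference reads +4.9 kcal/mol in the gas phase and +5.3 kcal/mol in the conductor-like model of toluene and so changes by 0.4 kcal/mol.

For this class the count runs over 222 pairs, which draw on 205 reactions: this change of medium shifts a reaction energy by 0.7 kcal/mol and the difference within a pair by 0.3 kcal/mol, median sizes; in eight pairs out of ten the difference changes by at most 0.6 kcal/mol; ranking is possible in the gas phase for 181 pairs: in the conductor-like model of toluene the ranking comes out the same in 177, opposite in none, too close to call in 4; this pair is part of that count.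

If a further pair from the class is to be judged, the difference in the conductor-like model of toluene can be put equal to the one in the gas phase, a rule that is off by 0.6 kcal/mol or less eight times out of ten; the ranking is kept in 177 of 181 ranked pairs; one reaction energy alone shifts by 0.7 kcal/mol in the median, at least double the 0.3 kcal/mol of a difference; what is measured is the change of medium, not the error of the continuum model.

This pair: a change of 0.4 kcal/mol in the difference, within the 0.6 kcal/mol that covers eight pairs in ten; and the trimethylsiloxy member keeps the lower reaction energy from the gas phase to the conductor-like model of toluene.

How often such an estimate holds was counted on some computed cases of the class; for further cases it may hold less often.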